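What can be read off before anything is computed? Start with the reaction as drawn: `C[C:6]1=[C:7](C2CCCC2)[CH2:9][S:5](=O)(=O)[CH2:8]1>>C[C:6]([C:7](C1CCCC1)=[CH2:9])=[CH2:8].O=[S:5]=O`. The reactant `C[C:6]1=[C:7](C2CCCC2)[CH2:9][S:5](=O)(=O)[CH2:8]1` is a ring of five atoms, with a sulfur that bears two oxygens. The sulfur is S5, and its two ring neighbours are the methylene carbons C8 and C9. The other two ring atoms, C6 and C7, share the double bond. C6, the neighbour of C8, carries a methyl group. C7, the neighbour of C9, carries a cyclopentyl ring. The two halves of the ring differ only in those groups.

The step drawn here, read from left to right, is a cheletropic loss of sulfur dioxide from a 3-sulfolene to a diene.

The products are `[CH2:8]=[C:6](C)[C:7](=[CH2:9])C1CCCC1` and `O=[S:5]=O`. C9-S5 and C8-S5 break. C9-C7 rises to a double bond, C6-C8 rises to a double bond, and C7-C6 drops to a single bond. That is all the drawing settles. It cannot say how high the climb is, where its summit stands, or in what sequence the bonds go.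

What might one venture from the structures alone? The forecaster reasoned that the alkyl groups on C6 and C7 would slightly stabilise the developing diene. It expected a barrier somewhat below that of the unsubstituted ring. The forecaster argued that the cyclopentyl side should gain the greater relief on opening. It expected C9-S5 to lengthen ahead of C8-S5. The forecaster judged that both bonds would still break within one transition state. It expected that transition state to be central, with the diene partly formed. The forecaster pictured a single stage through that one transition state, with no hidden plateau along the way.

These are expectations from a drawing, and each of them needs a number of its own. What counts as an energy here, and what counts as a bond order?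

Unless something else is named, an energy here is an electronic energy at B3LYP-D3(BJ)/def2-SVP in the gas phase, and a barrier is counted from the minimum at the reactant end of the path. The bond orders are of Wiberg's kind, in the IAO basis and the charges are IAO charges.

The first thing to check is the sulfur's hold on its two ring neighbours. What do the two carbon-sulfur bonds look like at a first point on the path? At 27% of the stretch of the path in which the bonds change the electronic energy at B3LYP-D3(BJ)/def2-SVP in the gas phase is 14.4 kcal/mol above the minimum at the reactant end of the path, with C9-S5 at 1.95 Å (bond order 0.65), C8-S5 at 2.14 Å (0.54).

Do these two bonds change one after the other, or together? The place to look is where on the path each reaches the midpoint of its change. C9-S5 reaches half of its change at 55% of the stretch of the path in which the bonds change, and C8-S5 reaches half of its change at 43% of that stretch. For the sequence of these bonds, the blind forecast that C9-S5 would change before C8-S5 along the path has the numbers leaning against it: they put C8-S5 ahead, though not by enough on every measure for a firm call.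

Next comes the shape of the whole path: how many stages does it have? The forecast that the path would run in one stage holds: the path has a single stage.

The next thing to pin down is the height of the climb. The calculation gives a barrier in electronic energy above the minimum at the reactant end of the path at B3LYP-D3(BJ)/def2-SVP in the gas phase that comes to 20.9 kcal/mol. A second figure for the same climb is a barrier in electronic energy above the minimum at the reactant end of the path at ωB97M-V/def2-TZVP//B3LYP-D3(BJ)/def2-SVP in the gas phase that comes to 36.0 kcal/mol. The blind forecast of 32.0 kcal/mol for the barrier in electronic energy above the minimum at the reactant end of the path at B3LYP-D3(BJ)/def2-SVP in the gas phase came out 11.1 kcal/mol too high.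

Height alone leaves one question open: where along the path does the summit stand? The transition state lies at 53% of the stretch of the path in which the bonds change. The blind forecast that the transition state would be central holds: judged by how far the bond changes have come, the transition state is central.

What do the two carbon-sulfur bonds look like there? At 53% of the stretch of the path in which the bonds change the electronic energy at B3LYP-D3(BJ)/def2-SVP in the gas phase is 20.9 kcal/mol above the minimum at the reactant end of the path, with C9-S5 at 2.17 Å (bond order 0.43), C8-S5 at 2.45 Å (0.28). The point at 53% of that stretch is not the path's end: its energy stands 17.8 kcal/mol above the minimum at the product end of the path. The step carries a reaction energy of 3.1 kcal/mol in electronic energy between the minima at the two ends of the path at B3LYP-D3(BJ)/def2-SVP in the gas phase. A basis as small as def2-SVP describes oxidised sulfur poorly. For steps of this kind the more reliable ωB97M-V/def2-TZVP puts the reaction energy about 13 kcal/mol higher than B3LYP-D3(BJ)/def2-SVP does, which would make it about +16 kcal/mol for this step.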